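`O=[S@:2]1[O:3][CH2:1][CH:9]=[CH:4][C@@H:5]1c1ccc(F)cc1>>O=[S:2]=[O:3].Fc1ccc(/[CH:5]=[CH:4]/[CH:9]=[CH2:1])cc1`

`COC[C@@H:5]1[CH:4]=[CH:9][CH2:1][O:3][S@:2]1=O>>COC/[CH:5]=[CH:4]/[CH:9]=[CH2:1].O=[S:2]=[O:3]`

Read from left to right, both reactions drawn here are of one class: each is a retro-hetero-Diels-Alder loss of sulfur dioxide from a sultine to a diene.

The single change between the two structures is the group on C5: the 4-fluorophenyl member carries a 4-fluorophenyl ring there, the methoxymethyl member a methoxymethyl group. Each reactant is a ring of six atoms, read in the order S2, O3, C1, C9, C4, C5, and closed by the bond from C5 back to S2. S2 carries a further oxygen, doubly bonded and outside the ring; C1 is a methylene carbon; C9 and C4 share the ring's carbon-carbon double bond. In both reactions two ring bonds break: C5-S2 and C1-O3. No bond forms between atoms that were apart. The other ring bonds change their drawn order: C5-C4 rises to a double bond, C9-C1 rises to a double bond, O3-S2 rises to a double bond, and C4-C9 drops to a single bond. The varied group stands directly on C5, a reacting atom whose bond to S2 breaks. Each reaction gives sulfur dioxide, made of S2, O3 and the oxygen outside the ring, and an open-chain diene running C1, C9, C4, C5, with a trans double bond between C5 and C4 and the varied group at the C5 end.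

Each structure is the one optimised at B3LYP-D3(BJ)/def2-SVP, whatever the level of its energy; the kind of energy and the medium stay the same throughout: electronic energy, in the gas phase; which barrier is the lower is said only for gaps over 1.0 kcal/mol; a barrier means, for both members, the height above the reactant at its lowest located minimum.

The 4-fluorophenyl member's barrier stands at 17.8 kcal/mol and the methoxymethyl member's at 20.7 kcal/mol at B3LYP-D3(BJ)/def2-SVP; the 4-fluorophenyl member's is the lower by 2.9 kcal/mol.

The 4-fluorophenyl member comes to a barrier of 14.4 kcal/mol at B3LYP-D3(BJ)/def2-TZVP, the methoxymethyl member to one of 15.8 kcal/mol, a gap of 1.4 kcal/mol with the 4-fluorophenyl member as the lower.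

Going from B3LYP-D3(BJ)/def2-SVP to B3LYP-D3(BJ)/def2-TZVP, the barrier of the 4-fluorophenyl member moves by -3.4 kcal/mol, that of the methoxymethyl member by -4.9 kcal/mol: the gap (the methoxymethyl member's barrier less the 4-fluorophenyl member's) goes from +2.9 kcal/mol to +1.4 kcal/mol and so moves by 1.5 kcal/mol.

Over 240 counted pairs, made of 221 reactions of this class, a gap moves by 0.3 kcal/mol in the median where a barrier moves by 4.4 kcal/mol (sizes alone), and by 1.0 kcal/mol or less in eight pairs of ten; 117 of the pairs have a gap that is called at B3LYP-D3(BJ)/def2-SVP: at B3LYP-D3(BJ)/def2-TZVP the order is kept in 105 of these, turned round in none and too close to call in 12; the count takes in this pair too.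

As for a further pair of this class, the estimate of the gap at B3LYP-D3(BJ)/def2-TZVP is the gap at B3LYP-D3(BJ)/def2-SVP, to within 1.0 kcal/mol in eight cases of ten; a single barrier is another matter: its median move, 4.4 kcal/mol, is at least twice the gap's, 0.3 kcal/mol; none of these numbers says how accurate either level is.

For this pair the gap's move is 1.5 kcal/mol: beyond the 1.0 kcal/mol that covers eight cases of ten; and the order stands: the lower barrier is the 4-fluorophenyl member's at B3LYP-D3(BJ)/def2-SVP and at B3LYP-D3(BJ)/def2-TZVP.

How often such an estimate holds was counted on some computed cases of the class; for further cases it may hold less often.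

With the geometries unchanged, a better level, ωB97M-V/def2-TZVP, gives barriers of 26.0 kcal/mol for the 4-fluorophenyl member and 25.9 kcal/mol for the methoxymethyl member. By those values the two barriers are too close to rank.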